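`C[C:8]1(C)O[C:6](N)=[N:3][C:5]1=O`

A: C8 carries two methyl groups and is bonded to the ring oxygen and to C5. C5 carries the carbonyl oxygen and is bonded to N3. C6 carries the amino group, is bonded to the ring oxygen and has a double bond to N3. The reaction as drawn is `C[C:8]1(C)O[C:6](N)=[N:3][C:5]1=O>>C[C:8]1(C)O[C:6]1(N)[N:3]=[C:5]=O`.

B: So the reactant has a five-membered ring. What joins what in it?

A: The ring oxygen joins C8 to C6 on one side, and C5 and N3 join them on the other. Across the step, C8-C6 forms and C8-C5 breaks. C5-N3 rises to a double bond, and C6-N3 drops to a single bond.

B: And what stands on the right-hand side of the arrow?

A: A three-membered ring of the oxygen, C8 and C6. C8 keeps both methyl groups. C6 keeps the amino group and now also bears N3, which is the nitrogen of an isocyanate arm ending in C5 and the carbonyl oxygen.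

B: Before any number, what would one expect from these structures alone?

A: The forecaster judged the step strongly uphill, with a delocalized ring given up for a three-membered one and only the isocyanate unit in return. That should put the transition state late, with C8-C6 largely formed and C8-C5 long gone. The forecaster expected the barrier to come from cleaving a carbon-carbon bond at a quaternary centre while the three-membered ring was being built.

B: Did that reasoning say anything on the sequence of the two bonds at C8?

A: The forecaster argued that the nitrogen lone pair could start turning C5 into an isocyanate carbon before C8 reached bonding distance to C6. C8-C5 should lengthen first, and C8-C6 should form afterward. The path should still run in a single stage through one transition state.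

B: Then let us walk the path. On what terms do we read it?

A: What follows is electronic energy at B3LYP-D3(BJ)/def2-SVP in the gas phase wherever nothing else is named, with each barrier counted from the minimum at the reactant end of the path. By bond order is meant the Wiberg bond order in the IAO basis, by charge the IAO charge.

B: What does the molecule look like at the top of the climb?

A: The atom to watch is C8, with its bonds to C5 and C6. At 64% of the stretch of the path in which the bonds change the electronic energy at B3LYP-D3(BJ)/def2-SVP in the gas phase is 77.3 kcal/mol above the minimum at the reactant end of the path, with C8-C6 at 1.86 Å (bond order 0.40), C8-C5 at 2.24 Å (0.23). The transition state comes at 64% of the stretch of the path in which the bonds change. The blind forecast that the transition state would be late does not hold: judged by how far the bond changes have come, the transition state is central.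

B: How high is that climb when it is stated as a barrier?

A: The calculation gives a 77.3 kcal/mol barrier in electronic energy above the minimum at the reactant end of the path at B3LYP-D3(BJ)/def2-SVP in the gas phase. Beside it stands a 78.0 kcal/mol barrier in electronic energy above the minimum at the reactant end of the path at ωB97M-V/def2-TZVP//B3LYP-D3(BJ)/def2-SVP in the gas phase. For the height of the climb, the blind forecast of 52.0 kcal/mol for the barrier in electronic energy above the minimum at the reactant end of the path at B3LYP-D3(BJ)/def2-SVP in the gas phase lies 25.3 kcal/mol under the calculated value.

B: And the two bonds at C8, do they change together or one after the other?

A: Each has its own midpoint on the path. C8-C5 is half changed at 48% of the stretch of the path in which the bonds change, and C8-C6 is half changed at 68% of that stretch. At the saddle point itself, C8-C5 is further along than C8-C6 at the transition state. Concerning the sequence, the blind forecast that C8-C5 would change before C8-C6 along the path has the numbers leaning for it: they put C8-C5 ahead, though not by enough on every measure for a firm call.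

B: Is there any resting place on the way through?

A: As to the form of the path, the forecast that the path would run in one stage holds: along the path the bonds change in one stage.

B: What is there to look at past the saddle point?

A: Stay with C8 and read its two bonds once more. At 96% of the stretch of the path in which the bonds change the electronic energy at B3LYP-D3(BJ)/def2-SVP in the gas phase is 64.1 kcal/mol above the minimum at the reactant end of the path, with C8-C6 at 1.63 Å (bond order 0.79), C8-C5 at 2.48 Å (0.02). At 96% of that stretch the path is not yet at its end: the energy there lies 27.8 kcal/mol above the minimum at the product end of the path. The step as a whole comes to a 36.3 kcal/mol reaction energy in electronic energy between the minima at the two ends of the path at B3LYP-D3(BJ)/def2-SVP in the gas phase.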